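`c1(c(OC)[cH:2][c:6]([C:3](=[O:4])[N:1]2[CH2:5][C@@](COc3ccccc3C(F)(F)F)(C[CH2:7]2)O)cc1)-n1cc(C)nc1`

I start with the rings. A central benzene ring carries an imidazole, joined through one of its nitrogens, and that imidazole bears a methyl group. A methoxy group sits on the next ring carbon. At C6 the benzene ring holds the carbonyl C3, with O4 on it, and C3 joins N1 of a pyrrolidine. The pyrrolidine carbon bonded to C5 bears a hydroxyl and a methylene. That methylene leads through an ether oxygen to a second benzene ring, with a trifluoromethyl group on the neighbouring ring carbon.

`c1(c(OC)[cH:2][c:6]([C:3](=[O:4])[N:1]2[CH2:5][C@@](COc3ccccc3C(F)(F)F)(C[CH2:7]2)O)cc1)-n1cc(C)nc1`

I follow C3-N1. The step is a turn about the bond from carbon to nitrogen of a tertiary amide. C5 and C7 trade places: C5 is on the side of O4 at the start, C7 at the end. The source of both energies and geometries is OrbMol v2, a neural network potential.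

The forecaster worked from the structures, the kind of step and a remark on the starting form, with no number in hand. It reasoned that the ring nitrogen fed its lone pair into the carbonyl, that turning about C3-N1 broke this donation, and that this nitrogen was a good donor, which argued for a fairly high barrier. It judged that the aryl group competed a little for the carbonyl and crowded the flat amide, which took something off that barrier, while the meta methoxy group left the ring free to twist. It noted that the isolated molecule had nothing around it to stabilise the polar flat amide. It pictured the nitrogen turning pyramidal at the saddle point, with its lone pair roughly in the carbonyl plane and the axis stretched. It thought the hydroxyl could reach O4 with C5 on the oxygen side, which slightly favoured the start, though the ether oxygen and the fluorines offered partners in either state and muted that preference. If the start held that hydrogen bond, it reasoned, the barrier could climb a little, and it nudged its estimate upward.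

Barriers start from the first minimum, as gas-phase electronic energy, except where stated. I read off a barrier of 12.2 kcal/mol in electronic energy. A single starting conformer underlies the barrier. Going on, I find a barrier of 13.4 kcal/mol in electronic energy for the way back. The end lies 1.2 kcal/mol below the start in electronic energy. Thermal terms give 12.6 kcal/mol as the free energy of activation at 298 K and one atmosphere (low modes treated after Grimme). In free energy at 298 K the end lies at -1.2 kcal/mol against the start.

Now I walk the geometry. The torsion angle O4-C3-N1-C7 goes from about 155° through 61° at the saddle point to about 0°. At the saddle point the torsion O4-C3-N1-C5 comes to -63°; it is about 5° at the start and about -160° at the end. At the transition state both groups on N1 lean toward O4, one on each face of the carbonyl plane. At the transition state C3-N1 comes to 1.43 Å; it is 1.36 Å at the start and 1.36 Å at the end. At the start the total of the bond angles around N1 is 355°, at the transition state about 335°, at the end 357°. Only one of the two ways over the top was followed. At the start C3-O4 is 1.22 Å, at the transition state 1.21 Å, at the end 1.22 Å. I look over at the benzene ring. A turn about C6-C3 comes with the motion. The departure from flat about C6-C3 moves from about 40° through about 0° at the transition state to about 35°. OrbMol v2 aims to copy ωB97M-V in def2-TZVPD.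

I hold the forecast against all this. The guess of 14.5 kcal/mol for the barrier in electronic energy was 2.3 kcal/mol too high. The forecast of 0.8 kcal/mol for the end minus the start in electronic energy proved 2.0 kcal/mol too high. For the axis at the saddle point the forecast came to 1.44 Å, 0.01 Å too long.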